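`C[S@:4](=[O:7])[C@@:3]1(C2CC2)CCCC[CH2:2]1>>C[S:4][OH:7].C1CC[CH:2]=[C:3](C2CC2)C1`

`C[S@:4](=[O:7])[C@:3]1(c2ccco2)CCCC[CH2:2]1>>C[S:4][OH:7].c1coc([C:3]2=[CH:2]CCCC2)c1`

The two reactions drawn here belong to one class: read from left to right, each is a sulfoxide syn elimination.

Both reactions start from the same core: a cyclohexane ring in which C3 carries a methyl sulfoxide group through S4, with O7 double-bonded to S4. C3 bears no hydrogen, and its ring neighbour C2 carries H2. The bond changes are identical in the cyclopropyl member and the 2-furyl member: H2-O7 forms, H2-C2 breaks and C3-S4 breaks, while C2-C3 rises to a double bond and S4-O7 drops to a single bond. The other four ring carbons undergo no drawn change. The one group that differs is the second substituent on C3. In the cyclopropyl member it is a three-membered carbon ring attached through one of its carbons; in the 2-furyl member it is a furan ring attached through the carbon next to its oxygen. Each group therefore stands directly on a reacting atom, and its own bond to C3 is drawn single on both sides. Each member gives two products. One is common to both: methanesulfenic acid, in which S4 retains its methyl group and is bonded to O7, which bears the former H2. The other is a cyclohexene carrying the cyclopropyl group or the 2-furyl group on its alkene carbon C3.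

Two barriers that lie 1.0 kcal/mol or less apart count as too close to call; every barrier below is an electronic energy in the gas phase; a barrier means, for both members, the height above the reactant at its lowest located minimum; the geometries come from B3LYP-D3(BJ)/def2-SVP for both levels. The cyclopropyl member comes to a barrier of 23.0 kcal/mol at B3LYP-D3(BJ)/def2-SVP, the 2-furyl member to one of 20.7 kcal/mol; between the two lies a gap of 2.3 kcal/mol, the 2-furyl member being the lower. At B3LYP-D3(BJ)/def2-TZVP, the cyclopropyl member has a barrier of 28.6 kcal/mol and the 2-furyl member one of 27.9 kcal/mol: 0.7 kcal/mol apart, and so too close to call. Between B3LYP-D3(BJ)/def2-SVP and B3LYP-D3(BJ)/def2-TZVP the two barriers move by +5.6 kcal/mol (the cyclopropyl member) and +7.2 kcal/mol (the 2-furyl member); the 2-furyl member's barrier less the cyclopropyl member's makes a gap of -2.3 kcal/mol before the change and of -0.7 kcal/mol after, a move of 1.6 kcal/mol. With 74 pairs of 69 reactions of this class counted, a gap moves by 0.7 kcal/mol in the median where a barrier moves by 6.2 kcal/mol (sizes alone), and by 1.5 kcal/mol or less in eight pairs of ten; among the 59 pairs with a called gap at B3LYP-D3(BJ)/def2-SVP the order is the same at B3LYP-D3(BJ)/def2-TZVP for 54, the other way round for none and too close to call for 5; this pair is among those counted. As for a further pair of this class, the gap at B3LYP-D3(BJ)/def2-TZVP is estimated as the gap at B3LYP-D3(BJ)/def2-SVP, plus or minus 1.5 kcal/mol in eight cases of ten; a single barrier is another matter: its median move, 6.2 kcal/mol, is at least twice the gap's, 0.7 kcal/mol; none of these numbers says how accurate either level is. With 1.6 kcal/mol, the move of this pair's gap lies beyond the allowance of 1.5 kcal/mol; and the order that is called at B3LYP-D3(BJ)/def2-SVP cannot be called at B3LYP-D3(BJ)/def2-TZVP.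

How often such an estimate holds was counted on some computed cases of the class; for further cases it may hold less often.

Outside that comparison, on the same geometries, the more reliable ωB97M-V/def2-TZVP gives barriers of 35.4 kcal/mol for the cyclopropyl member and 36.9 kcal/mol for the 2-furyl member. By those values the cyclopropyl member has the lower barrier.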